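A: Here is the step as drawn: `CN(C)[C@@H]1[C@@H](C#N)[C@H:2]2[C:9](=O)[O:8][C@@H:7]1[CH:3]=[CH:5]2>>O=[C:9]=[O:8].CN(C)[C@@H]1[C@@H](C#N)[CH:2]=[CH:5][CH:3]=[CH:7]1`. The carbon that bears the dimethylamino group is bonded to C7, and the carbon that bears the cyano group is bonded to C2.

B: And what else links C2 and C7?

A: C9 carries the carbonyl oxygen and is bonded to C2 and O8, and O8 is bonded to C7. On the other side, a double bond joins C3 and C5, with C5 on C2 and C3 on C7.

B: Which bonds change?

A: C2-C9 breaks, and C7-O8 breaks. O8-C9 rises to a double bond, C2-C5 rises to a double bond, C3-C7 rises to a double bond, and C5-C3 drops to a single bond. The step drawn here, read from left to right, is a retro-Diels-Alder loss of carbon dioxide from the bicyclic adduct of a 2-pyrone and an alkene.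

B: What would one make of this from the structures alone?

A: The forecaster reasoned that no intermediate would be needed, and that a single transition state would carry the whole event. The forecaster judged the carbon-oxygen bond at C7 to be the weaker one toward stretching. It expected positive charge at C7 to be stabilised by the neighbouring carbon with the dimethylamino group.

B: And on the side of C2?

A: The forecaster thought the cyano group would disfavour positive character near C2, so that C2-C9 would trail in the same motion. It concluded that C7-O8 would change before C2-C9.

B: And the energy?

A: The forecaster reasoned that the gain from carbon dioxide would be moderate, and that the transition state should sit near the middle of the path. It argued that two sigma bonds would have to be partly broken before the new carbon dioxide pi bond pays back, and that the barrier would reflect this cost.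

B: What conventions apply to the path?

A: Energies are given in electronic energy at B3LYP-D3(BJ)/def2-SVP in the gas phase and a barrier is counted from the minimum at the reactant end of the path, unless something else is named. The bond orders are of Wiberg's kind, in the IAO basis. In the calculation, for C2-C9 and C7-O8, once 2% of the stretch of the path in which the bonds change lies behind, the electronic energy at B3LYP-D3(BJ)/def2-SVP in the gas phase has come to 8.8 kcal/mol above the minimum at the reactant end of the path; C2-C9 measures 1.53 Å (bond order 0.92), C7-O8 measures 1.63 Å (0.82).

B: Where does the transition state lie?

A: 51% of the stretch of the path in which the bonds change lies before the transition state. The blind forecast that the transition state would be central holds: early or late is judged here by the bond orders: on average the two breaking bonds have come 53% of their way at the transition state (early under 40%, late over 60%), which makes it central; the place on the way, in per cent of the stretch, is a second measure.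

B: How high is the climb?

A: The calculation gives a barrier of 38.9 kcal/mol in electronic energy above the minimum at the reactant end of the path at ωB97M-V/def2-TZVP//B3LYP-D3(BJ)/def2-SVP in the gas phase. Beside it stands a barrier of 31.9 kcal/mol in electronic energy above the minimum at the reactant end of the path at B3LYP-D3(BJ)/def2-SVP in the gas phase. The blind forecast of 30.0 kcal/mol for the barrier in electronic energy above the minimum at the reactant end of the path at B3LYP-D3(BJ)/def2-SVP in the gas phase came out 1.9 kcal/mol too low, which counts as a hit.

B: Do C2-C9 and C7-O8 change together or one after the other?

A: The blind forecast that C7-O8 would change before C2-C9 along the path holds: along the path C7-O8 changes before C2-C9. C7-O8 is half changed at 39% of the stretch of the path in which the bonds change, and C2-C9 is half changed at 59% of that stretch.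

B: How many stages does the path have?

A: The blind forecast that the path would run in one stage holds: the path has a single stage.

B: What do C2-C9 and C7-O8 look like further along?

A: Once 76% of the stretch of the path in which the bonds change lies behind, the electronic energy at B3LYP-D3(BJ)/def2-SVP in the gas phase has come to 22.9 kcal/mol above the minimum at the reactant end of the path; C2-C9 measures 2.10 Å (bond order 0.24), C7-O8 measures 2.34 Å (0.07). At 76% of that stretch the path is not yet at its end: the energy there lies 32.5 kcal/mol above the minimum at the product end of the path. The calculation finds a reaction energy that comes to -9.6 kcal/mol in electronic energy between the minima at the two ends of the path at B3LYP-D3(BJ)/def2-SVP in the gas phase.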